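Begin with the two partners as drawn. In the nitrone `CC[N+:1](=[CH2:3])[O-:4]`, N1 carries an ethyl group, a double bond to the methylene end C3, and the oxygen O4. N1 bears the formal positive charge and O4 the formal negative one. C3 holds nothing but its hydrogens. In the alkene `N#C[C:5](C#N)=[CH2:2]`, the two ends of the double bond are unlike: C5 holds two cyano groups, and C2 is a methylene end. C3 and O4 are the two ends of the nitrone that can bond to the alkene, and each can meet either alkene carbon. The same two molecules therefore have two ways to join.

On the path named substituted carbon at oxygen, the new bonds are C3-C2 and O4-C5: `CC[N+:1](=[CH2:3])[O-:4].N#C[C:5](C#N)=[CH2:2]>>CC[N:1]1[CH2:3][CH2:2][C:5](C#N)(C#N)[O:4]1`. In its five-membered ring, `CC[N:1]1[CH2:3][CH2:2][C:5](C#N)(C#N)[O:4]1`, C5 is bonded to O4. On the path named substituted carbon at carbon, the new bonds are C3-C5 and O4-C2: `CC[N+:1](=[CH2:3])[O-:4].N#C[C:5](C#N)=[CH2:2]>>CC[N:1]1[CH2:3][C:5](C#N)(C#N)[CH2:2][O:4]1`. In its five-membered ring, `CC[N:1]1[CH2:3][C:5](C#N)(C#N)[CH2:2][O:4]1`, C5 is bonded to C3. On either path C3-N1 drops to a single bond, and C2-C5 drops to a single bond.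

The forecaster reasoned that O4 carried the negative charge and the filled orbital density of the nitrone, and that it would seek the most electrophilic carbon of the alkene. The forecaster argued that the two cyano groups on C5 would leave C2 with the most positive character. It reasoned that a bond from O4 to C5 would put the nucleophilic end on a carbon that was itself becoming carbanion-like. The forecaster expected that the path pairing O4 with C2 and C3 with C5 would have the lower barrier. The forecaster guessed a size for the gap as well.

Barriers are counted from the separated molecules; unless something else is named they are given in electronic energy, in the gas phase, at ωB97M-V/def2-TZVP//B3LYP-D3(BJ)/def2-SVP. For the order of the two paths, the blind forecast that the substituted carbon at carbon path would have the lower barrier holds: the barrier in electronic energy above the separated molecules at ωB97M-V/def2-TZVP//B3LYP-D3(BJ)/def2-SVP in the gas phase on the substituted carbon at oxygen path, 4.2 kcal/mol, is higher than that on the substituted carbon at carbon path, -1.8 kcal/mol. The blind forecast of 3.0 kcal/mol for the gap by which the substituted carbon at carbon path would lie below the other, both barriers taken in electronic energy above the separated molecules at ωB97M-V/def2-TZVP//B3LYP-D3(BJ)/def2-SVP in the gas phase, came out 3.0 kcal/mol too small. The substituted carbon at carbon path is favoured over the substituted carbon at oxygen path, of the paths computed. In the calculation, the barrier in electronic energy above the separated molecules at ωB97M-V/def2-TZVP//B3LYP-D3(BJ)/def2-SVP in the gas phase of the substituted carbon at oxygen path lies 6.0 kcal/mol above that of the substituted carbon at carbon path.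

The products come next: the reaction energy in electronic energy between the separate, relaxed molecules of the two sides at ωB97M-V/def2-TZVP//B3LYP-D3(BJ)/def2-SVP in the gas phase on the substituted carbon at carbon path, -31.8 kcal/mol, is lower than that on the substituted carbon at oxygen path, -29.4 kcal/mol. A second pair of barriers belongs beside these: the barrier in electronic energy above the separated molecules at B3LYP-D3(BJ)/def2-SVP in the gas phase on the substituted carbon at carbon path, -4.3 kcal/mol, is lower than that on the substituted carbon at oxygen path, -3.0 kcal/mol.

What do the two saddle points look like? Each holds a ring of five reacting atoms: N1, C3, O4 and the two alkene carbons. The bond orders are of Wiberg's kind, in the IAO basis and the charges are IAO charges, at B3LYP-D3(BJ)/def2-SVP. Begin with the substituted carbon at carbon path. The transition state of the substituted carbon at carbon path is central. In the optimised structure, O4-C2 has made 60% of its change in bond order at the transition state of the substituted carbon at carbon path, and C3-C5 has made 23% of its change in bond order. At the transition state of the substituted carbon at carbon path, O4-C2 is further along than C3-C5.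

Now the substituted carbon at oxygen path. The transition state of the substituted carbon at oxygen path is early. Its optimised structure has this picture of the two new bonds: C3-C2 has made 46% of its change in bond order at the transition state of the substituted carbon at oxygen path, and O4-C5 has made 17% of its change in bond order. At the transition state of the substituted carbon at oxygen path, C3-C2 is further along than O4-C5.

Charges give the remaining contrast. At the oxygen, the charge on O4 at the transition state of the substituted carbon at carbon path, -0.35 e, and that at the transition state of the substituted carbon at oxygen path, -0.37 e, are about the same. On the alkene carbons, the substituted carbon at carbon path shows a charge of -0.20 e on C5 at the transition state of the substituted carbon at carbon path and a charge of -0.10 e on C2. The substituted carbon at oxygen path shows a charge of -0.09 e on C5 at the transition state of the substituted carbon at oxygen path and a charge of -0.24 e on C2. At the nitrone carbon, the charge on C3 at the transition state of the substituted carbon at oxygen path, -0.20 e, is more negative than that at the transition state of the substituted carbon at carbon path, -0.12 e.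

Does the charge on C3 at the transition state go along with the barrier here?

In this pair the lower barrier in electronic energy above the separated molecules at ωB97M-V/def2-TZVP//B3LYP-D3(BJ)/def2-SVP in the gas phase goes with the less negative charge on C3 at the transition state.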